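Student: Which bonds are new when these two molecules combine, and what sits at the atoms that react?

Tutor: Read the groups off the labelled drawing, `[CH:1]#[N+:4][CH2-:7].O=C(C1CC1)[CH:3]=[CH2:6]>>O=C(C1CC1)[C@@H:3]1[CH2:7][N:4]=[CH:1][CH2:6]1`: a carbonyl group bearing a cyclopropyl ring sits on C3, and C1, C6 and C7 carry hydrogen alone. The step drawn here, read from left to right, is a 1,3-dipolar cycloaddition of a nitrile ylide to an alkene. On the left side, the nitrile ylide `[CH:1]#[N+:4][CH2-:7]` has one hydrogen on C1, which is triply bonded to N4. N4 bears the formal positive charge and is singly bonded to C7, a methylene carbon with the formal negative charge. Beside it, the alkene `[CH2:6]=[CH:3]C(=O)C1CC1` has its double bond between C3 and C6, a methylene end, and it is also a ketone. On the right side, `O=C(C1CC1)[C@H:3]1[CH2:6][CH:1]=[N:4][CH2:7]1` is an uncharged five-membered ring with one nitrogen in it. The ring runs through C3, C7, N4, C1 and C6 in turn. Two bonds form: C1-C6 and C7-C3. C6-C3 drops to a single bond. The carbon-nitrogen triple bond of the ylide appears as a double bond in the ring, and both formal charges are gone. C3 is drawn as a stereocentre, with C6, C7, the carbonyl group and one hydrogen around it.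

By reaction energy is meant the difference between the separate, relaxed molecules of the two sides; one set of geometries, optimised at B3LYP-D3(BJ)/def2-SVP, serves both levels; the energies are electronic, in the gas phase. For this step the calculation gives a reaction energy of -70.5 kcal/mol at B3LYP-D3(BJ)/def2-SVP and of -77.1 kcal/mol at ωB97M-V/def2-TZVP: a shift of -6.6 kcal/mol. Over 262 counted steps of this class, the median shift is -6.6 kcal/mol and eight of ten fall between -7.9 kcal/mol and -5.8 kcal/mol; this step, one of those counted, lies inside that span. For a further step of this class, take 6.6 kcal/mol off its reaction energy at B3LYP-D3(BJ)/def2-SVP to estimate the one at ωB97M-V/def2-TZVP, usually to within 1.3 kcal/mol, as far as that span reaches from the median; the margin tells how well the one level can stand in for the other in this class, not how accurate either is. On this step -70.5 kcal/mol less 6.6 kcal/mol gives -77.1 kcal/mol, which is the value computed at ωB97M-V/def2-TZVP to the tenth.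

How often such an estimate holds was counted on some computed cases of the class; for further cases it may hold less often.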